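Let us put the whole step on the board and read it slowly: `Cc1c[c:8]2c(cc1F)[c:4]([C:3](=[O:5])[O-:7])[n:1][o:9]2>>Cc1c[c:8]([O-:9])c([C:4]#[N:1])cc1F.[C:3](=[O:5])=[O:7]`. On the left, the carboxylate group, carbon C3 with O5 and O7, sits on C4, and the formal negative charge stands on O7. Next to C4 stands N1, N1 is bonded to O9, and O9 sits on C8. Two rings share an edge here: a five-membered one that holds the nitrogen and the oxygen, and a six-membered one that carries the methyl group and the fluorine. On the right, we see the negative charge on O9, which stays on C8. C4 and N1 now make up the cyano group, and C3 has left with O5 and O7 as carbon dioxide. We count two bonds that break, C3-C4 and N1-O9.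

The step drawn here, read from left to right, is a Kemp decarboxylation, in which a 1,2-benzisoxazole-3-carboxylate loses carbon dioxide as the N-O bond breaks, drawn as one step.

So what do we write down as the barrier of this saddle point? Which energy do we take, counted from where, and at which level? We fix that now: energies are given in electronic energy at ωB97M-V/def2-TZVP//B3LYP-D3(BJ)/ma-def2-SVP (with p functions on hydrogen) in a conductor-like polarizable continuum model of acetonitrile and a barrier is counted from the reactant at its lowest located minimum, unless something else is named; the geometries were optimised in that medium too. The calculation finds a barrier of 29.5 kcal/mol above the reactant at its lowest located minimum, in electronic energy at ωB97M-V/def2-TZVP//B3LYP-D3(BJ)/ma-def2-SVP (with p functions on hydrogen) in a conductor-like polarizable continuum model of acetonitrile.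

How does that number stand at other levels, on the same geometries? Side by side, keeping the structures of the saddle point and of the minima on both sides as B3LYP-D3(BJ)/ma-def2-SVP (with p functions on hydrogen) gave them, the barrier in electronic energy above the reactant at its lowest located minimum in a conductor-like polarizable continuum model of acetonitrile is 21.6 kcal/mol at B3LYP-D3(BJ)/ma-def2-SVP (with p functions on hydrogen), 18.7 kcal/mol at B3LYP-D3(BJ)/def2-TZVP, 30.7 kcal/mol at M06-2X/def2-TZVP, 26.1 kcal/mol at PBE0-D3(BJ)/def2-TZVP and 29.5 kcal/mol at ωB97M-V/def2-TZVP.

And where does the step lead us, once both bonds have gone? The path has a -23.0 kcal/mol reaction energy between the minima at the two ends of the path, in electronic energy at ωB97M-V/def2-TZVP//B3LYP-D3(BJ)/ma-def2-SVP (with p functions on hydrogen) in a conductor-like polarizable continuum model of acetonitrile. It also has a -22.1 kcal/mol reaction energy between the minima at the two ends of the path, in electronic energy at B3LYP-D3(BJ)/ma-def2-SVP (with p functions on hydrogen) in a conductor-like polarizable continuum model of acetonitrile.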